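The bonds to be made and broken are read from the reaction as drawn, `CC(=O)/C(=N\c1cccc([C:7]#[CH:3])c1)NNc1ccccc1C.Fc1ccc(C[N:9]=[N+:1]=[N-:8])cc1>>CC(=O)/C(=N\c1cccc(-[c:7]2[cH:3][n:9](Cc3ccc(F)cc3)[n:1][n:8]2)c1)NNc1ccccc1C`. The bonds C3-N9 and C7-N8 form. None of the drawn bonds breaks: C3-C7, N9-N1 and N1-N8 remain in the product, as members of a ring. The reaction is a cycloaddition of an azide to a terminal alkyne that gives the 1,4-triazole.

On the reactant side, C3 and C7 are joined by a triple bond, and in the azide N9, N1 and N8 make up a chain with the formal plus charge on N1 and the formal minus charge on N8. The neighbours of these atoms are easily listed. C3 carries a hydrogen. C7 carries the aromatic ring of the substrate, which bears, in the meta position, the nitrogen of the carbon-nitrogen double bond. N9 carries the methylene of the fluorobenzyl group, and N8 carries no further group. The ketone and the hydrazine chain stand beyond the aromatic ring, and none of their atoms is labelled. The new bonds therefore join unlike ends: the hydrogen-bearing carbon to the substituted nitrogen, and the aryl-bearing carbon to the terminal nitrogen. The origin of both geometries and energies is OrbMol v2, a neural network potential. The potential mimics ωB97M-V with def2-TZVPD. Geometries and energies both carry a correction from a small network taught on similar steps at the potential's target DFT level.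

Does this difference appear at the saddle point? Which of the two forming bonds is the shorter there, and what bond orders do the five labelled bonds have? Of the two new contacts, C7-N8 at the saddle point, 2.21 Å, is longer than C3-N9, 2.09 Å. GFN2-xTB provided the Wiberg bond orders and the charges. The forming bonds carry a bond order of 0.27 for C3-N9 at the saddle point and a bond order of 0.24 for C7-N8. The bonds present in the reactants stand at a bond order of 2.54 for C3-C7, a bond order of 1.45 for N9-N1 and a bond order of 2.10 for N1-N8. The finished ring has C3-N9 measuring 1.35 Å at the product end and C7-N8 at 1.36 Å at the end of the path.

What remains open is the energy: how large is the barrier, and where does the step end? In what follows, the scale is gas-phase electronic energy, from the separated molecules. For this substrate and the fluorobenzyl azide, the computation finds a barrier of 19.9 kcal/mol. The step closes with a -75.6 kcal/mol reaction energy between the separated, relaxed molecules of the two sides. One initial conformer lies behind the barrier.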